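Which bonds must be broken and made in `N#C[C@H:4]1[C:1](=O)[CH:7]=[C:5]1F>>N#C/[CH:4]=[C:5](\F)[CH:7]=[C:1]=O`? You break one, C1-C4, and you make no link between atoms that were apart. The step drawn here, read from left to right, is an electrocyclic ring opening of a cyclobutenone to a vinylketene. What is the reactant? It is a four-membered ring of carbon atoms, with a ketone carbonyl and one ring double bond. Read round it: C1 is the carbonyl carbon, bonded to C4 and C7; C7 carries a hydrogen and is double-bonded to C5; C5 carries fluorine; C4 carries the cyano group and a hydrogen, and is a stereocentre as drawn. What do you get on the other side? You get an open chain, with the cyano group on C4 at one end and the ketene oxygen on C1 at the other. C1-C7 rises to a double bond, C5-C4 rises to a double bond, and C7-C5 drops to a single bond. On the new C5-C4 double bond, the cyano group and the fluorine stand on the same side. The comparison is of electronic energies in the gas phase; by reaction energy is meant the difference between the reactant and the product, each at its lowest located minimum; the geometries come from B3LYP-D3(BJ)/def2-SVP and stay the same at both levels. This step's reaction energy is -10.8 kcal/mol at M06-2X/def2-TZVP and -8.3 kcal/mol at ωB97M-V/def2-TZVP; that is a shift of +2.5 kcal/mol. Within the class, over 919 counted steps, the median shift is +2.5 kcal/mol, with eight of ten between +2.0 kcal/mol and +3.1 kcal/mol; this step is among those counted and lies inside that span. Given a further step of the class, the estimate of the reaction energy at ωB97M-V/def2-TZVP is the value at M06-2X/def2-TZVP plus 2.5 kcal/mol, usually to within 0.6 kcal/mol (how far the span above reaches from its median); the margin tells how well the one level can stand in for the other in this class, not how accurate either is. Worked on this step, -10.8 kcal/mol plus 2.5 kcal/mol makes -8.3 kcal/mol: the value at ωB97M-V/def2-TZVP, to the tenth.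

How often such an estimate holds was counted on some computed cases of the class; for further cases it may hold less often.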